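Read from the drawn structures, the azide `CC[N:8]=[N+:4]=[N-:7]` carries an ethyl group on N8, while N7 at the other end of the three-nitrogen chain bears the formal negative charge and N4 between them the positive one. Its partner `C[C:5]1=[CH:9]C1` is a three-membered carbon ring whose double bond joins C5, which carries a methyl group, to C9, which carries a hydrogen. The labelled reaction is `CC[N:8]=[N+:4]=[N-:7].C[C:5]1=[CH:9]C1>>CC[N:8]1[N:4]=[N:7][C@@H:9]2C[C@:5]12C`. Two bonds form: N8-C5 is a new bond to the methyl-bearing carbon, and N7-C9 is a new bond to the carbon with the hydrogen. C5-C9 and N4-N8 each drop to a single bond, and the product `CCN1N=N[C@@H]2C[C@@]21C` keeps the small carbon ring next to the nitrogen-containing ring. At the saddle point the reacting atoms form a ring of five atoms.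

How high is the barrier of this step, and how does the number depend on the level at which it is evaluated? The convention comes before any energy: barriers are counted from the separated molecules; unless something else is named they are given in electronic energy, in the gas phase, at B3LYP-D3(BJ)/def2-SVP. The saddle point and the minima on both sides were optimised at that level, and every other level named below is a single point on those structures. For the geometry's own level the calculation finds a 9.5 kcal/mol barrier in electronic energy above the separated molecules at B3LYP-D3(BJ)/def2-SVP in the gas phase, and the accompanying energy of the step is a -52.4 kcal/mol reaction energy in electronic energy between the separate, relaxed molecules of the two sides at B3LYP-D3(BJ)/def2-SVP in the gas phase.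

What does the dispersion term contribute? With the term left out, the result is a 16.4 kcal/mol barrier in electronic energy above the separated molecules at B3LYP/def2-SVP//B3LYP-D3(BJ)/def2-SVP in the gas phase; at B3LYP-D3(BJ)/def2-SVP, in electronic energy, the D3(BJ) dispersion term lowers the barrier, counted from the separated molecules, by 6.9 kcal/mol.

The remaining levels are taken by basis set, beginning with the two that share the basis of the optimisation. One of them yields a 9.6 kcal/mol barrier in electronic energy above the separated molecules at PBE0-D3(BJ)/def2-SVP//B3LYP-D3(BJ)/def2-SVP in the gas phase. As to the shift, set against B3LYP-D3(BJ)/def2-SVP, PBE0-D3(BJ)/def2-SVP//B3LYP-D3(BJ)/def2-SVP moves the barrier, counted from the separated molecules, by 0.1 kcal/mol, which counts as about the same, both in electronic energy in the gas phase. The other returns a 13.0 kcal/mol barrier in electronic energy above the separated molecules at ωB97X-D/def2-SVP//B3LYP-D3(BJ)/def2-SVP in the gas phase, and set against B3LYP-D3(BJ)/def2-SVP, ωB97X-D/def2-SVP//B3LYP-D3(BJ)/def2-SVP raises the barrier, counted from the separated molecules, by 3.5 kcal/mol, both in electronic energy in the gas phase.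

Two levels with the other basis set remain. Here one single point puts the step at a 15.0 kcal/mol barrier in electronic energy above the separated molecules at ωB97M-V/def2-TZVP//B3LYP-D3(BJ)/def2-SVP in the gas phase, and set against B3LYP-D3(BJ)/def2-SVP, ωB97M-V/def2-TZVP//B3LYP-D3(BJ)/def2-SVP raises the barrier, counted from the separated molecules, by 5.5 kcal/mol, both in electronic energy in the gas phase. The final entry is a 17.5 kcal/mol barrier in electronic energy above the separated molecules at M06-2X/def2-TZVP//B3LYP-D3(BJ)/def2-SVP in the gas phase. Set against B3LYP-D3(BJ)/def2-SVP, M06-2X/def2-TZVP//B3LYP-D3(BJ)/def2-SVP raises the barrier, counted from the separated molecules, by 8.0 kcal/mol, both in electronic energy in the gas phase.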